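The ring of `CC(C)c1cc[n:9]cc1` has six members. Its one nitrogen, N9, carries no substituent. Each ring atom next to N9 is a carbon bearing a hydrogen, and the isopropyl group stands on the ring carbon opposite N9. The second molecule, `C[CH2:2][Cl:5]`, is a two-carbon chain in which C2 bears Cl5, two hydrogens and a methyl group. Nitrogen and chlorine are the only atoms in either molecule besides carbon and hydrogen.

The reaction as drawn is `CC(C)c1cc[n:9]cc1.C[CH2:2][Cl:5]>>CC(C)c1cc[n+:9]([CH2:2]C)cc1.[Cl-:5]`. The step drawn here, read from left to right, is a Menshutkin-type alkylation of an azine at nitrogen by an alkyl halide. Comparing the two sides, two bonds change: N9-C2 forms and C2-Cl5 breaks. N9 has two ring carbons as neighbours on the left of the arrow and three neighbours on the right, the new one being C2. At C2, Cl5 is replaced by N9, and the methyl group stays in place, so that an ethyl group now stands on the ring nitrogen of `C[CH2:2][n+:9]1ccc(C(C)C)cc1`. The isopropyl group keeps its ring carbon on both sides. N9 carries a formal positive charge on the right, and Cl5 stands there alone as the chloride ion with a formal negative charge. Two neutral molecules on the left thus become two ions on the right.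

Along the path the bonds change in one stage. Unless something else is named, an energy here is an electronic energy at B3LYP-D3(BJ)/ma-def2-SVP (with p functions on hydrogen) in a conductor-like polarizable continuum model of acetonitrile, and a barrier is counted from the complex of the two partners; the geometries were optimised in that medium too. For the changing bonds, the bond orders are of Wiberg's kind, in the IAO basis and the charges are IAO charges. The two bonds to follow along the path are N9-C2 and C2-Cl5. 3% into the stretch of the path in which the bonds change, the electronic energy at B3LYP-D3(BJ)/ma-def2-SVP (with p functions on hydrogen) in a conductor-like polarizable continuum model of acetonitrile stands at 7.9 kcal/mol above the complex of the two partners; N9-C2 is 2.62 Å long (bond order 0.04), C2-Cl5 is 1.92 Å long (0.87).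

Where does the transition state lie? The transition state lies at 41% of the stretch of the path in which the bonds change. How far have the two bonds changed at that point? The two forming and breaking bonds have made 41% of their change in bond order at the transition state, on average: by that measure (under 40% early, over 60% late) it is central; where it lies on the way, in per cent of the stretch, is another measure. How high does the path stand there? In the calculation the climb comes out as a barrier of 16.8 kcal/mol in electronic energy above the complex of the two partners at B3LYP-D3(BJ)/ma-def2-SVP (with p functions on hydrogen) in a conductor-like polarizable continuum model of acetonitrile. Beside it stands a barrier of 23.2 kcal/mol in electronic energy above the complex of the two partners at ωB97M-V/def2-TZVP//B3LYP-D3(BJ)/ma-def2-SVP (with p functions on hydrogen) in a conductor-like polarizable continuum model of acetonitrile.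

On the way down, N9, C2 and Cl5 remain the atoms to look at. 96% into the stretch of the path in which the bonds change, the electronic energy at B3LYP-D3(BJ)/ma-def2-SVP (with p functions on hydrogen) in a conductor-like polarizable continuum model of acetonitrile stands at 6.5 kcal/mol below the complex of the two partners; N9-C2 is 1.65 Å long (bond order 0.84), C2-Cl5 is 2.91 Å long (0.04). At 96% of that stretch the path is not yet at its end: the energy there lies 15.9 kcal/mol above the minimum at the product end of the path. The step has a -22.4 kcal/mol reaction energy in electronic energy between the minima at the two ends of the path at B3LYP-D3(BJ)/ma-def2-SVP (with p functions on hydrogen) in a conductor-like polarizable continuum model of acetonitrile. With the geometries unchanged, a better level, ωB97M-V/def2-TZVP, gives this step a reaction energy of -14.2 kcal/mol.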